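`Br[C:1]#[N+:3][O-:2].CO[C@H](C)[CH:4]=[O:7]`

Bromine sits on C1, the carbon of the nitrile oxide, and C1 is joined by a triple bond to N3, which bears the formal positive charge and carries O2 with the formal negative charge. In the other partner, C4 is the aldehyde carbon: it holds one hydrogen, the double bond to O7, and a neighbouring stereocentre that bears a methoxy group and a methyl group. The step as drawn is `Br[C:1]#[N+:3][O-:2].CO[C@H](C)[CH:4]=[O:7]>>CO[C@H](C)[C@@H:4]1[O:2][N:3]=[C:1](Br)[O:7]1`. As drawn, from left to right, this step is a 1,3-dipolar cycloaddition of a nitrile oxide to a carbonyl group. C1-O7 and O2-C4 are the new bonds, and the product holds a five-membered ring of C1, N3, O2, C4 and O7. In that ring, C1-N3 is drawn double and O7-C4 is drawn single.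

How high is the saddle point between these two ends? Which kind of energy stands behind the figure, and from which zero is it counted?

Unless something else is named, barriers are counted from the separated molecules and given in electronic energy, in the gas phase, at ωB97M-V/def2-TZVP//B3LYP-D3(BJ)/def2-SVP. For this saddle point the calculation finds a 10.9 kcal/mol barrier in electronic energy above the separated molecules at ωB97M-V/def2-TZVP//B3LYP-D3(BJ)/def2-SVP in the gas phase. Zero-point energy is the first term to enter, and with it the step has a 12.3 kcal/mol barrier in electronic energy with zero-point energy above the separated molecules at ωB97M-V/def2-TZVP//B3LYP-D3(BJ)/def2-SVP in the gas phase. Seen as a shift, the barrier, counted from the separated molecules, rises by 1.4 kcal/mol when electronic energy with zero-point energy takes the place of electronic energy at B3LYP-D3(BJ)/def2-SVP in the gas phase. The next kind of energy brings an 11.2 kcal/mol barrier in enthalpy above the separated molecules at ωB97M-V/def2-TZVP//B3LYP-D3(BJ)/def2-SVP in the gas phase. The barrier, counted from the separated molecules, moves by 0.3 kcal/mol when enthalpy takes the place of electronic energy at B3LYP-D3(BJ)/def2-SVP in the gas phase: the two values count as about the same. With free energy the calculation arrives at a 24.8 kcal/mol barrier in free energy (harmonic, 1 atm) above the separated molecules at ωB97M-V/def2-TZVP//B3LYP-D3(BJ)/def2-SVP in the gas phase. The barrier, counted from the separated molecules, rises by 13.9 kcal/mol when free energy (harmonic, 1 atm) takes the place of electronic energy at B3LYP-D3(BJ)/def2-SVP in the gas phase.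

The treatment of low modes after Grimme gives each vibration an entropy between that of a harmonic oscillator and that of a free rotor, the softer the vibration the nearer to the rotor, and it leaves zero-point energy and enthalpy harmonic. Under that treatment the step has a 24.8 kcal/mol barrier in free energy (low modes after Grimme, 1 atm) above the separated molecules at ωB97M-V/def2-TZVP//B3LYP-D3(BJ)/def2-SVP in the gas phase. A change of standard state brings a 22.9 kcal/mol barrier in free energy (harmonic, 1 M) above the separated molecules at ωB97M-V/def2-TZVP//B3LYP-D3(BJ)/def2-SVP in the gas phase. With both changes in place, the calculation has a 22.9 kcal/mol barrier in free energy (low modes after Grimme, 1 M) above the separated molecules at ωB97M-V/def2-TZVP//B3LYP-D3(BJ)/def2-SVP in the gas phase.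

From where is the climb counted? The two partners can start apart, or from the complex that they form. Counted from the complex of the two partners the barrier in electronic energy at B3LYP-D3(BJ)/def2-SVP in the gas phase is 5.5 kcal/mol higher than counted from the separated molecules. Keep basis-set superposition in mind: with a double-zeta basis, partners that sit close use each other's basis functions, so the complex and the saddle point both come out a few kcal/mol too low relative to the separated molecules.

What does the complex carry as a zero of its own? The calculation places there a 14.8 kcal/mol barrier in electronic energy above the complex of the two partners at ωB97M-V/def2-TZVP//B3LYP-D3(BJ)/def2-SVP in the gas phase. The free energy from that zero comes to a 19.3 kcal/mol barrier in free energy (harmonic, 1 atm) above the complex of the two partners at ωB97M-V/def2-TZVP//B3LYP-D3(BJ)/def2-SVP in the gas phase.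

Where does the step lead? The path shows a reaction energy that comes to -31.7 kcal/mol in electronic energy between the minima at the two ends of the path at B3LYP-D3(BJ)/def2-SVP in the gas phase. The calculation has a reaction energy that comes to -41.1 kcal/mol in electronic energy between the minima at the two ends of the path at ωB97M-V/def2-TZVP//B3LYP-D3(BJ)/def2-SVP in the gas phase.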